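`C[C:1]1(C)[S:3][CH:9]=[CH:6][CH:8]=[C:2]1c1cccc(C#N)c1>>C[C:1](C)=[C:2](c1cccc(C#N)c1)/[CH:8]=[CH:6]\[CH:9]=[S:3]`

`CCC(=O)[C:2]1=[CH:8][CH:6]=[CH:9][S:3][C:1]1(C)C>>CCC(=O)[C:2](/[CH:8]=[CH:6]\[CH:9]=[S:3])=[C:1](C)C`

Each of the two reactions drawn here, read from left to right, is a six-electron ring opening of a 2H-thiopyran, in which the bond from sulfur to the saturated ring carbon breaks, to an open-chain thiocarbonyl compound with a cis middle double bond.

Same in both: a six-membered ring of one sulfur and five carbons, with two methyl groups on the saturated ring carbon. By label, that carbon is C1, bonded to S3 and to C2. From S3 the ring continues through C9, C6 and C8 back to C2, with double bonds at C6-C9 and C2-C8. The one bond that breaks is S3-C1, and no new bond forms between atoms that were apart. In the same step, S3-C9 rises to a double bond, C1-C2 rises to a double bond, and C8-C6 rises to a double bond. C2-C8 drops to a single bond, and C6-C9 drops to a single bond.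

The one group that differs sits on C2. In the 3-cyanophenyl member it is a phenyl ring joined to C2, with a cyano group meta to that join. In the propanoyl member it is a carbonyl carbon joined to C2, carrying an ethyl group. C2 forms and breaks no bond of its own, but it stands next to C1, which loses S3, and it belongs to both C1-C2 and C2-C8. Products, both members: open chains with S3 double-bonded to C9 at one end. At the other end, C1 keeps its two methyl groups and is double-bonded to C2, which still carries the group.

Two barriers that lie 1.0 kcal/mol or less apart count as too close to call; a barrier means, for both members, the height above the reactant at its lowest located minimum; all barriers here come from one level, B3LYP-D3(BJ)/def2-SVP, in the gas phase; both kinds of energy are asked on one set of geometries, optimised at B3LYP-D3(BJ)/def2-SVP, with the harmonic frequencies from there; to get the zero-point-corrected energy, the harmonic vibrations' zero-point energy is added to the electronic energy.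

In electronic energy the barrier is 22.8 kcal/mol for the 3-cyanophenyl member and 24.3 kcal/mol for the propanoyl member; between the two lies a gap of 1.5 kcal/mol, the 3-cyanophenyl member being the lower.

The barriers in the zero-point-corrected energy are 21.5 kcal/mol for the 3-cyanophenyl member and 23.1 kcal/mol for the propanoyl member, a gap of 1.6 kcal/mol with the 3-cyanophenyl member as the lower.

With the change of the kind of energy the 3-cyanophenyl member's barrier moves by -1.3 kcal/mol and the propanoyl member's by -1.2 kcal/mol; the gap, the propanoyl member's barrier less the 3-cyanophenyl member's, goes from +1.5 kcal/mol to +1.6 kcal/mol: a move of 0.1 kcal/mol.

With 263 pairs of 242 reactions of this class counted, the sizes of the moves have these medians: 1.3 kcal/mol for a barrier, 0.1 kcal/mol for a gap; for eight of ten gaps the move is 0.2 kcal/mol or less; counted over the 160 pairs whose gap is called in electronic energy: the same order in the zero-point-corrected energy in 158, the other order in none, too close to call in 2; this pair is among those counted.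

Turning to a further pair of the class, the gap in electronic energy stands for the gap in the zero-point-corrected energy, give or take 0.2 kcal/mol in eight cases of ten; the barriers themselves move at least twice as far: 1.3 kcal/mol in the median against 0.1 kcal/mol; these numbers are on the change of the kind of energy alone, not on how true the harmonic treatment is.

The gap of this pair moves by 0.1 kcal/mol, which lies within the 0.2 kcal/mol of eight in ten; and the order stands: the lower barrier is the 3-cyanophenyl member's in electronic energy and in the zero-point-corrected energy.

How often such an estimate holds was counted on some computed cases of the class; for further cases it may hold less often.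

Outside that comparison, on the same geometries, the more reliable ωB97M-V/def2-TZVP gives electronic barriers of 30.8 kcal/mol for the 3-cyanophenyl member and 31.1 kcal/mol for the propanoyl member. By those values the two barriers are too close to rank. With zero-point energy, by the same corrections as above, they become 29.5 kcal/mol for the 3-cyanophenyl member and 29.9 kcal/mol for the propanoyl member, so there the two barriers are too close to rank.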